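I start with what the forecaster could see. It had the two drawn molecules, the product, the list of bonds that change, and the question. It had no energy, no length, no bond order. The whole step is `Br[C:7]#[N+:4][O-:6].O=C1CCC[CH:2]=[C:9]1Cl>>O=C1CCC[C@H:2]2[O:6][N:4]=[C:7](Br)[C@@:9]12Cl`. To fix names, partner A is `[O-:6][N+:4]#[C:7]Br`, which bears N4, O6 and C7, and partner B is `O=C1CCC[CH:2]=[C:9]1Cl`, which bears C2 and C9.

I read the drawing myself. Partner A is a short chain: bromine on C7, then N4, then O6 with the formal negative charge. Partner B is a six-membered ring with a ketone. C9 bears the chlorine and sits next to the carbonyl carbon. C2 bears a hydrogen. C7-C9 forms. O6-C2 forms. The new ring holds C7, N4, O6, C2 and C9. In the product C9 has four non-hydrogen neighbours.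

Now the forecaster's line of thought. The forecaster reasoned that the ketone and the chlorine pull electron density out of the alkene. It thought that O6 and C2 were the best orbital pairing of the two ends. It therefore expected the O6-C2 contact to be the tighter one at the saddle point. The forecaster pictured C9 as the harder carbon to reach, so it expected C7-C9 to stay the longer contact. The forecaster argued that a ring-locked alkene with a carbon about to become quaternary should cost extra on the way up. It expected a saddle point in the middle of the path, since it thought this usual for additions in which the new bonds are still long.

Now I go to the optimised saddle point. I take the carbon-carbon contact as my opening check, and the geometry has C7-C9 measuring 2.27 Å at the transition state. The forecast of 2.35 Å for C7-C9 came out 0.08 Å too long, which counts as a hit. Next the carbon-oxygen contact, where I find O6-C2 measuring 2.21 Å. On this length, the forecast of 2.05 Å for O6-C2 came out 0.16 Å too short.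

Lengths alone do not tell me how much bonding is there. I need bond orders, and a convention for them: the charges are IAO charges and the bond orders are of Wiberg's kind, in the IAO basis, at B3LYP-D3(BJ)/def2-SVP. With that fixed, the bond order of C7-C9 at the transition state, 0.25, and that of O6-C2, 0.26, are about the same. I also want this as a share of the whole change: the two forming bonds have made 27% of their change in bond order on average at the transition state. As to where the saddle point lies on the path, the blind forecast that the transition state would be central does not hold: the saddle point is early.

One question is left: how high is the climb? A convention comes before any energy: barriers are counted from the complex of the two partners; unless something else is named they are given in free energy (harmonic, 1 atm), in the gas phase, at M06-2X/def2-TZVP//B3LYP-D3(BJ)/def2-SVP. Then I commit to the number, and the calculation gives a barrier in free energy (harmonic, 1 atm) above the complex of the two partners at M06-2X/def2-TZVP//B3LYP-D3(BJ)/def2-SVP in the gas phase that comes to 22.0 kcal/mol. Set against that value, the blind forecast of 24.0 kcal/mol for the barrier in free energy (harmonic, 1 atm) above the complex of the two partners at M06-2X/def2-TZVP//B3LYP-D3(BJ)/def2-SVP in the gas phase came out 2.0 kcal/mol too high, which counts as a hit.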